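Let us begin with what the forecaster could see: the two structures, the bonds that change, the level and the medium. It could see no number from the calculation. We put the reaction on the board: `C[N+:4](=[CH2:8])[N-:1]C(=O)C(F)(F)F.CO/[CH:2]=[CH:6]/C>>CO[C@H:2]1[N:1](C(=O)C(F)(F)F)[N:4](C)[CH2:8][C@@H:6]1C`.

As drawn, from left to right, this step is a 1,3-dipolar cycloaddition of an azomethine imine to an alkene.

Partner A is `[CH2:8]=[N+:4](C)[N-:1]C(=O)C(F)(F)F`, which bears N1, N4 and C8, and partner B is `C/[CH:6]=[CH:2]/OC`, which bears C2 and C6. In partner A, N4 bears the positive charge, a methyl group and a double bond to the methylene end C8, while N1 bears the negative charge and the trifluoroacetyl group. In partner B, C2 bears the methoxy group, C6 bears a methyl group, and a double bond joins the two carbons. Two bonds form, C8-C6 and N1-C2, while C8-N4 drops to a single bond and C6-C2 drops to a single bond. The product as drawn holds a five-membered ring with two adjacent nitrogens.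

From these drawings the forecaster reasoned that the trifluoroacetyl group on N1 would pull electron density out of partner A. It reasoned that C8 would be the electrophilic site of that partner. The methoxy group should donate into the double bond of partner B, and that donation should make C6 the nucleophilic end. The forecaster concluded that C6 would attack C8 with N1-C2 trailing, which would give a short C8-C6 distance and a long N1-C2 distance. The forecaster argued that so well matched a pair should have a low barrier above the complex. The forecaster judged that the transition state would lie early along the path, with both bonds still long.

Now we turn to the calculation. The level is ωB97M-V/def2-TZVP//B3LYP-D3(BJ)/def2-SVP in the gas phase, the energies are given in electronic energy with zero-point energy and a barrier is counted from the complex of the two partners, unless something else is named. Tracing the path on the board, we find that the path has a single stage. Across the whole step the calculation has a reaction energy of -35.2 kcal/mol at ωB97M-V/def2-TZVP//B3LYP-D3(BJ)/def2-SVP in the gas phase, in electronic energy with zero-point energy, between the minima at the two ends of the path. The climb to the saddle point comes out as a 12.5 kcal/mol barrier at ωB97M-V/def2-TZVP//B3LYP-D3(BJ)/def2-SVP in the gas phase, in electronic energy with zero-point energy, above the complex of the two partners. The blind forecast of 11.0 kcal/mol for the barrier in electronic energy with zero-point energy above the complex of the two partners at ωB97M-V/def2-TZVP//B3LYP-D3(BJ)/def2-SVP in the gas phase was 1.5 kcal/mol too low, which counts as a hit.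

Next we look at the geometry of that saddle point, starting with the carbon end, where the optimised structure has C8-C6 measuring 2.00 Å at the transition state. The forecast of 2.15 Å for C8-C6 was 0.15 Å too long, which counts as a hit. At the nitrogen end we write down N1-C2 measuring 2.62 Å. The forecast of 2.45 Å for N1-C2 was 0.17 Å too short. Once the ring has closed, the two bonds stand at C8-C6 measuring 1.53 Å at the product end of the path and N1-C2 measuring 1.47 Å.

What does it cost to bring the partners into that shape? The electronic distortion energy of partner A at B3LYP-D3(BJ)/def2-SVP in the gas phase, 17.6 kcal/mol, is larger than that of partner B, 12.5 kcal/mol. Against those two figures we set an electronic interaction energy of -32.5 kcal/mol between the two distorted partners at the transition state at B3LYP-D3(BJ)/def2-SVP in the gas phase.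

Let us also draw the frontier orbitals of the two partners. On our ladder we mark the HOMO of partner B at -5.8 eV at B3LYP-D3(BJ)/def2-SVP and the LUMO of partner A at -2.2 eV at B3LYP-D3(BJ)/def2-SVP. The gap from the HOMO of partner A to the LUMO of partner B at B3LYP-D3(BJ)/def2-SVP, 7.8 eV, is larger than the gap from the HOMO of partner B to the LUMO of partner A at B3LYP-D3(BJ)/def2-SVP, 3.6 eV.

That brings us to charge and to bonding. Bond orders are Wiberg bond orders in the IAO basis and charges are IAO charges, at B3LYP-D3(BJ)/def2-SVP. Between the two partners, partner A has taken up 0.24 e of charge at the transition state. The two bonds drawn double in the partners show a C8-N4 bond order of 1.31 at the transition state and a C6-C2 bond order of 1.39. For the two new bonds, the bond order of C8-C6 at the transition state, 0.49, is larger than that of N1-C2, 0.14. Set against the whole way to the product, C8-C6 has made 49% of its change in bond order at the transition state, and N1-C2 has made 14% of its change in bond order. In the sequence of events, along the path N1-C2 lags behind C8-C6. Taking the pair on one line of the board, on average the two forming bonds stand at 31% of their change in bond order at the transition state. The blind forecast that the transition state would be early holds: the saddle point is early.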